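How high is the barrier of this step, when several different numbers get quoted for it?

Let us begin with the drawing: `CC/[N:5]=[N+:1](\C)[N-:2]C(C)=O.C[CH:4]=[CH2:7]>>CC[N:5]1[N:1](C)[N:2](C(C)=O)[CH2:7][C@H:4]1C`. On the left, N5 carries an ethyl group, N1 a methyl group and N2 an acetyl group. N5 is doubly bonded to N1, the positive charge stands on N1, and the negative charge stands on N2. In propene, C4 bears the methyl group and C7 is the methylene end. N5-C4 and N2-C7 are new bonds, and they close a five-membered ring of N5, N1, N2, C7 and C4. N5-N1 drops to a single bond, and so does C4-C7.

The step drawn here, read from left to right, is a 1,3-dipolar cycloaddition of an azimine to an alkene.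

The forecaster reasoned that the acetyl group would lower the electron density at N2 and make the dipole less reactive. It expected no strong electronic bias from propene. The frontier-orbital gap should be moderate. The forecaster thought that the substituents on all three nitrogens would cost distortion on the way to the alkene. For the overall energy, the forecaster reasoned that two new carbon-nitrogen sigma bonds would clearly pay for the lost carbon-carbon and nitrogen-nitrogen pi bonds. It expected the two weak nitrogen-nitrogen single bonds of the product and the partial loss of acetyl conjugation at N2 to take back part of that gain. The step should then be distinctly but not extremely exothermic.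

Now for the numbers: what follows is electronic energy at ωB97M-V/def2-TZVP on geometries from B3LYP-D3(BJ)/def2-SVP in the gas phase wherever nothing else is named, with each barrier counted from the separated molecules. The calculation places the saddle point at a barrier of 9.9 kcal/mol in electronic energy above the separated molecules at ωB97M-V/def2-TZVP//B3LYP-D3(BJ)/def2-SVP in the gas phase. The blind forecast of 21.0 kcal/mol for the barrier in electronic energy above the separated molecules at ωB97M-V/def2-TZVP//B3LYP-D3(BJ)/def2-SVP in the gas phase was 11.1 kcal/mol too high.

From this bare electronic energy, we go on one kind of energy at a time. With zero-point energy included, the step has a barrier of 11.8 kcal/mol in electronic energy with zero-point energy above the separated molecules at ωB97M-V/def2-TZVP//B3LYP-D3(BJ)/def2-SVP in the gas phase.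

The enthalpy of activation is the heat content of the saddle point minus that of the separated molecules at the chosen temperature. Here the step shows a barrier of 11.0 kcal/mol in enthalpy above the separated molecules at ωB97M-V/def2-TZVP//B3LYP-D3(BJ)/def2-SVP in the gas phase.

Free energy comes next, with a barrier of 25.1 kcal/mol in free energy (harmonic, 1 atm) above the separated molecules at ωB97M-V/def2-TZVP//B3LYP-D3(BJ)/def2-SVP in the gas phase. Treating the low modes separately gives a barrier of 25.2 kcal/mol in free energy (low modes after Grimme, 1 atm) above the separated molecules at ωB97M-V/def2-TZVP//B3LYP-D3(BJ)/def2-SVP in the gas phase.

Switching the standard state brings us to a barrier of 23.2 kcal/mol in free energy (harmonic, 1 M) above the separated molecules at ωB97M-V/def2-TZVP//B3LYP-D3(BJ)/def2-SVP in the gas phase. With both choices made, the step has a barrier of 23.3 kcal/mol in free energy (low modes after Grimme, 1 M) above the separated molecules at ωB97M-V/def2-TZVP//B3LYP-D3(BJ)/def2-SVP in the gas phase. Going from electronic energy to free energy (low modes after Grimme, 1 M) at B3LYP-D3(BJ)/def2-SVP in the gas phase raises the barrier, counted from the separated molecules, by 13.4 kcal/mol.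

Each of these numbers belongs to the same saddle point, so a barrier needs its kind of energy named beside it.

The step leads to the ring `CCN1[C@H](C)CN(C(C)=O)N1C`. The path has a reaction energy in electronic energy between the minima at the two ends of the path at ωB97M-V/def2-TZVP//B3LYP-D3(BJ)/def2-SVP in the gas phase that comes to -43.1 kcal/mol. It also has a reaction energy in electronic energy between the minima at the two ends of the path at B3LYP-D3(BJ)/def2-SVP in the gas phase that comes to -38.5 kcal/mol. The step shows a reaction energy in electronic energy between the separate, relaxed molecules of the two sides at ωB97M-V/def2-TZVP//B3LYP-D3(BJ)/def2-SVP in the gas phase that comes to -50.5 kcal/mol. The blind forecast of -30.0 kcal/mol for the reaction energy in electronic energy between the separate, relaxed molecules of the two sides at ωB97M-V/def2-TZVP//B3LYP-D3(BJ)/def2-SVP in the gas phase was 20.5 kcal/mol too high.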